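Take the step `CCC/[CH:1]=[N+:4]1/CCC(=O)[N-:7]1.[CH2:9]=[O:6]>>CCC[C@@H:1]1[N:4]2CCC(=O)[N:7]2[CH2:9][O:6]1` and ask what sits on its reacting atoms. C1 carries a propyl group and a hydrogen, and its double bond runs to N4, which bears the formal positive charge. N7 bears the formal negative charge; it is bonded to N4 and to a carbonyl carbon. Both nitrogens belong to one ring, and that ring has five atoms. The partner is formaldehyde: C9 holds two hydrogens, and O6 is bonded to C9 alone. What must change can be read from the two sides. Two bonds form, C1-O6 and N7-C9, and a new ring closes through C1, N4, N7, C9 and O6. C1-N4 drops to a single bond, and O6-C9 drops to a single bond. The step drawn here, read from left to right, is a 1,3-dipolar cycloaddition of an azomethine imine to a carbonyl group.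

A sceptic asks next where the structures behind any number come from. The saddle point and the minima on both sides were optimised at B3LYP-D3(BJ)/def2-SVP, and each other level here is a single point on those geometries. Three things are open. How high is the saddle point? Does that height depend on where the count begins? And what do other levels give on these same geometries?

Unless something else is named, an energy here is an electronic energy at B3LYP-D3(BJ)/def2-SVP in the gas phase and a barrier is counted from the separated molecules. For the height of the saddle point, the calculation arrives at a barrier that comes to 0.3 kcal/mol in electronic energy above the separated molecules at B3LYP-D3(BJ)/def2-SVP in the gas phase. What separates the two ends of the step? They come out with a -27.8 kcal/mol reaction energy in electronic energy between the separate, relaxed molecules of the two sides at B3LYP-D3(BJ)/def2-SVP in the gas phase.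

And if the count begins elsewhere? The same saddle point has a barrier that comes to 10.5 kcal/mol in electronic energy above the complex of the two partners at B3LYP-D3(BJ)/def2-SVP in the gas phase. Counted from the complex of the two partners the barrier in electronic energy at B3LYP-D3(BJ)/def2-SVP in the gas phase is 10.2 kcal/mol higher than counted from the separated molecules. The depth of the complex is no sharp number here: in a double-zeta basis close partners borrow each other's basis functions, and that lowers both the complex and the transition state by a few kcal/mol against the separated molecules.

What does PBE0-D3(BJ)/def2-TZVP make of this saddle point? On those geometries the calculation yields a barrier that comes to 1.5 kcal/mol in electronic energy above the separated molecules at PBE0-D3(BJ)/def2-TZVP//B3LYP-D3(BJ)/def2-SVP in the gas phase. From B3LYP-D3(BJ)/def2-SVP to PBE0-D3(BJ)/def2-TZVP//B3LYP-D3(BJ)/def2-SVP the barrier, counted from the separated molecules, rises by 1.2 kcal/mol; both barriers are in electronic energy in the gas phase. And the count from the complex? Here the saddle point has a barrier that comes to 9.2 kcal/mol in electronic energy above the complex of the two partners at PBE0-D3(BJ)/def2-TZVP//B3LYP-D3(BJ)/def2-SVP in the gas phase. What of the two ends of the step? They come out with a -30.0 kcal/mol reaction energy in electronic energy between the separate, relaxed molecules of the two sides at PBE0-D3(BJ)/def2-TZVP//B3LYP-D3(BJ)/def2-SVP in the gas phase.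

What does ωB97X-D/6-311+G(d,p) give for the saddle point? On the same geometries it has a barrier that comes to 3.0 kcal/mol in electronic energy above the separated molecules at ωB97X-D/6-311+G(d,p)//B3LYP-D3(BJ)/def2-SVP in the gas phase. From B3LYP-D3(BJ)/def2-SVP to ωB97X-D/6-311+G(d,p)//B3LYP-D3(BJ)/def2-SVP the barrier, counted from the separated molecules, rises by 2.7 kcal/mol; both barriers are in electronic energy in the gas phase. For the two ends of the step there is a -29.0 kcal/mol reaction energy in electronic energy between the separate, relaxed molecules of the two sides at ωB97X-D/6-311+G(d,p)//B3LYP-D3(BJ)/def2-SVP in the gas phase.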